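The forecaster could see the structures and which bonds change, and it could see no number of the calculation: no energy, no length, no bond order. The reaction as drawn is `CC(=O)[N-:3][N+:1](C)=[CH2:5].C/[CH:9]=[CH:2]\[N+](=O)[O-]>>CC(=O)[N:3]1[N:1](C)[CH2:5][C@H:9](C)[C@@H:2]1[N+](=O)[O-]`. As drawn, from left to right, this step is a 1,3-dipolar cycloaddition of an azomethine imine to an alkene. Partner A is `[CH2:5]=[N+:1](C)[N-:3]C(C)=O`, which bears N1, N3 and C5, and partner B is `C/[CH:9]=[CH:2]\[N+](=O)[O-]`, which bears C2 and C9.

Start with what the drawing itself gives. In partner A, N1 carries a methyl group and a formal plus charge, and it is double-bonded to the methylene end, C5. Its neighbour N3 carries the acetyl group and a formal minus charge. In partner B, C2 carries the nitro group and C9 carries a methyl group, and the drawn double bond has these two groups on the same side. Two new bonds form, C5-C9 and N3-C2. C5-N1 drops to a single bond, and C9-C2 drops to a single bond. The product is a five-membered ring with two nitrogens side by side.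

The forecaster reasoned that the nitro group would pull on the alkene and make C9 the electrophilic end. It mistook C5 for the nucleophilic end of partner A; in an azomethine imine that end is the terminal nitrogen, here N3. It thought the acetyl group would draw the lone pair of N3 into the amide and leave that nitrogen deactivated. From this it concluded that C5-C9 would be fairly well developed at the transition state, and that N3-C2 would still be long. The forecaster argued that N3-C2 would put negative charge on C2 (a mistake, since it is nucleophilic attack at C9 that puts the charge there), and that the nitro group would stabilise that charge only once C5-C9 was largely made. For the barrier, it thought a reactive dipole and a good acceptor would keep the frontier orbital gap small, and that the acetyl group would add somewhat to the cost. The forecaster judged the transition state to be central, with one bond advanced and the other still long.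

Now the saddle point itself. The optimised structure has a C5-C9 distance of 2.09 Å at the transition state. The forecast of 2.20 Å for C5-C9 came out 0.11 Å too long, which counts as a hit. The other new bond comes in the same structure as an N3-C2 distance of 2.38 Å. The forecast of 2.55 Å for N3-C2 came out 0.17 Å too long. For scale, the ring closes with a C5-C9 distance of 1.56 Å at the product end of the path and an N3-C2 distance of 1.42 Å.

How high is the climb? Unless something else is named, an energy here is an electronic energy at ωB97M-V/def2-TZVP on geometries from B3LYP-D3(BJ)/def2-SVP in the gas phase and a barrier is counted from the complex of the two partners. On the geometries optimised at B3LYP-D3(BJ)/def2-SVP, the saddle point's and those of the minima on both sides, the barrier in electronic energy above the complex of the two partners in the gas phase comes to 7.1 kcal/mol at B3LYP-D3(BJ)/def2-SVP, 11.6 kcal/mol at M06-2X/def2-TZVP, 10.8 kcal/mol at ωB97X-D/6-311+G(d,p), 9.0 kcal/mol at ωB97X-D/def2-SVP and 11.9 kcal/mol at ωB97M-V/def2-TZVP. The blind forecast of 12.0 kcal/mol for the barrier in electronic energy above the complex of the two partners at ωB97M-V/def2-TZVP//B3LYP-D3(BJ)/def2-SVP in the gas phase came out 0.1 kcal/mol too high, which counts as a hit.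

Past the saddle point lies the product, with a reaction energy of -45.1 kcal/mol at ωB97M-V/def2-TZVP//B3LYP-D3(BJ)/def2-SVP in the gas phase, in electronic energy, between the minima at the two ends of the path. The price of the climb can also be split between the two molecules. The electronic distortion energy of partner B at B3LYP-D3(BJ)/def2-SVP in the gas phase, 10.1 kcal/mol, is smaller than that of partner A, 14.7 kcal/mol. Once bent into shape, the two partners meet with an electronic interaction energy of -23.4 kcal/mol between the two distorted partners at the transition state at B3LYP-D3(BJ)/def2-SVP in the gas phase.

For the bonds themselves, bond orders are Wiberg bond orders in the IAO basis and charges are IAO charges, at B3LYP-D3(BJ)/def2-SVP. The calculation has C5-C9 with a bond order of 0.43 at the transition state and N3-C2 with a bond order of 0.22. Beside these two stand C5-N1 with a bond order of 1.34 and C9-C2 with a bond order of 1.44. C5-C9 stands at 43% of its change in bond order, and N3-C2 stands at 20% of its change in bond order. The two forming bonds have made 32% of their change in bond order on average, with a synchronicity of 0.63 at the transition state. The path has a single stage. The blind forecast that the transition state would be central does not hold: the saddle point is early.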